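Which bonds have to be made and broken in `[H][H].NNN=[C:8]=[O:9]>>NN/N=[CH:8]/[OH:9]`? C8-Ha and O9-Hb have to be made, and Hb-Ha has to be broken. This step is classed by the bonds that change in it: a carbon-hydrogen bond forms, a hydrogen-oxygen bond forms, a hydrogen-hydrogen bond breaks and a carbon-oxygen double bond becomes a single bond; the other members are steps that start from two molecules, taken from a public data set and computed anew, that share this pattern. Of a structure only the changing bonds, and which of them have an atom in common, decide on membership; 9 non-hydrogen atoms is the largest member's size.

Now look at the two molecules you start from. What is the small one? It is molecular hydrogen: two atoms, Hb and Ha, joined by a single bond. The other is a chain of three nitrogen atoms that ends in an isocyanate group. Read it from the free end and you meet an amino nitrogen, then a nitrogen bearing one hydrogen, then the nitrogen that carries C8. What sits at C8? You find two double bonds and no hydrogen: one double bond goes to that third nitrogen, the other to O9. And O9? It is a terminal oxygen, bonded to C8 alone and carrying no hydrogen. Where do the reacting atoms meet? At the saddle point they form a ring of four atoms: C8, O9, Hb and Ha. What is new in the product? C8-O9 drops to a single bond, C8 now bears Ha, and O9 now bears Hb as a hydroxyl group.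

Counted from the separated molecules: electronic energies, gas phase, geometries from B3LYP-D3(BJ)/def2-SVP throughout. From B3LYP-D3(BJ)/def2-SVP to ωB97M-V/def2-TZVP this step's barrier goes from 64.1 kcal/mol to 64.2 kcal/mol: by +0.1 kcal/mol. In its class, 44 steps computed alike, the same change comes to +2.1 kcal/mol in the median and to between +0.9 kcal/mol and +3.1 kcal/mol in eight of ten: this step lies under the lower end of that span. What carries over to a next step computed alike is the barrier at B3LYP-D3(BJ)/def2-SVP plus the class's median, with an allowance of 1.2 kcal/mol, as an estimate of the barrier at ωB97M-V/def2-TZVP: it held in eight of ten or more of these steps. With nothing added this step's barriers at B3LYP-D3(BJ)/def2-SVP and at ωB97M-V/def2-TZVP lie 0.1 kcal/mol apart; with the median added the sum reads 66.2 kcal/mol and misses by 2.0 kcal/mol: outside the allowance; for this one step adding the median widens the miss. The 44 steps counted include this step.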